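`C[c:1]1[n:9][cH:8][cH:5][n:7][n:6]1.COC(=O)[C:2](SC)=[CH2:3]`

A methyl group sits on C1 of `C[c:1]1[n:9][cH:8][cH:5][n:7][n:6]1` and a hydrogen on C5, while an ester group and a methylthio group sit on C2 of `COC(=O)[C:2](SC)=[CH2:3]`, whose C3 is a methylene end. The product side is `COC(=O)[C@:2]1(SC)[C@@H:5]2[CH:8]=[N:9][C@@:1](C)([N:6]=[N:7]2)[CH2:3]1`.

As drawn, from left to right, this step is a Diels-Alder reaction of an azine with an alkene.

What is each molecule on the left? The azine is a six-membered ring of three nitrogens and three carbons, running C1, N9, C8, C5, N7, N6 and back to C1, so N6 and N7 are neighbours and N9 stands alone between C1 and C8. C8 also bears a hydrogen. The alkene has its double bond between C2 and C3. Its ester group is a methyl ester, joined to C2 through the carbonyl carbon, and the sulfur of the methylthio group links C2 to a methyl group.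

Which bonds are new on the product side? Two bonds form: C1-C3 joins the methyl-bearing carbon to the methylene end, and C5-C2 joins C5, with its hydrogen, to the carbon that holds the ester and methylthio groups.

Which bonds are gone? As drawn, no pair of atoms comes apart. C3-C2 drops to a single bond. In the former ring, N6-N7 rises to a double bond and N9-C8 rises to a double bond, while C1-N6, C1-N9, N7-C5 and C8-C5 stand as single bonds.

What is the product? It is a bicycle with C1 and C5 as bridgeheads, and three bridges of two atoms run between them: N6 and N7, N9 and C8, C3 and C2. C2 now has four neighbours, none of them hydrogen: the carbonyl carbon, the sulfur, C3 and C5.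

Both levels are run on one set of geometries, from B3LYP-D3(BJ)/def2-SVP; a reaction energy is the difference between the separate, relaxed molecules of the two sides; all energies are electronic energies in the gas phase.

From B3LYP/def2-SVP to B3LYP-D3(BJ)/def2-SVP this step's reaction energy goes from 0.1 kcal/mol to -12.0 kcal/mol; that is a shift of -12.1 kcal/mol; so the reaction energy changes sign with the level.

Over 586 counted steps of this class, the same change of level shifts the reaction energy by -10.4 kcal/mol in the median, by -12.3 kcal/mol to -8.6 kcal/mol in eight of ten; this step is among those counted and lies inside that span.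

Given a further step of the class, the estimate of the reaction energy at B3LYP-D3(BJ)/def2-SVP is the value at B3LYP/def2-SVP less 10.4 kcal/mol; 1.9 kcal/mol is the margin (how far that span reaches from its median); such a margin covers the move from one level to the other and says nothing of the error left at the second.

This step by the rule: 0.1 kcal/mol less 10.4 kcal/mol comes to -10.3 kcal/mol; the value computed at B3LYP-D3(BJ)/def2-SVP is -12.0 kcal/mol, a gap of 1.7 kcal/mol, inside the margin.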